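Student's question: when this methyl-bearing diene meets this cyano-bearing alkyne, which way round do the two join, and what does each way involve?

Let us take it slowly and begin with the drawing. The diene is `C[C:5]([CH:8]=[CH2:1])=[CH2:9]`. Its methyl group sits on C5, an inner carbon of the diene, and its two ends are C9, bonded directly to C5, and C1, bonded to C8. C8 carries a hydrogen and no methyl group. The alkyne is `N#C[C:2]#[CH:7]`. Its cyano group sits on C2, and its other carbon, C7, carries a hydrogen.

Two ends meet two ends, and there are two ways to pair them. The meta path is drawn as `C[C:5]([CH:8]=[CH2:1])=[CH2:9].N#C[C:2]#[CH:7]>>C[C:5]1=[CH:8][CH2:1][CH:7]=[C:2](C#N)[CH2:9]1`. There C1 joins C7 and C9 joins C2. The para path is drawn as `C[C:5]([CH:8]=[CH2:1])=[CH2:9].N#C[C:2]#[CH:7]>>C[C:5]1=[CH:8][CH2:1][C:2](C#N)=[CH:7][CH2:9]1`. There C1 joins C2 and C9 joins C7. Both ways, two bonds form and a ring of six atoms closes. Both ways, C8-C5 rises to a double bond, C1-C8 and C5-C9 each drop to a single bond, and the triple bond C2-C7 drops to a double bond. The two products differ in where the cyano group stands relative to the methyl group.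

From the structures alone, one would expect the two groups to bias the pairing. The forecaster reasoned that the methyl group on C5 would place the largest coefficient of the highest occupied orbital on C1, which is probably mistaken, as a methyl group there normally places it on C9. The forecaster reasoned that the cyano group would make C7 the more electrophilic carbon of the alkyne. From those premises, it reasoned that the best orbital match would join C1 with C7 and C9 with C2. The forecaster expected that the meta path would have the lower barrier.

One convention comes first: unless something else is named, an energy here is an electronic energy at ωB97M-V/def2-TZVP on geometries from B3LYP-D3(BJ)/def2-SVP in the gas phase and a barrier is counted from the separated molecules. On the barriers, the blind forecast that the meta path would have the lower barrier does not hold: the barrier in electronic energy above the separated molecules at ωB97M-V/def2-TZVP//B3LYP-D3(BJ)/def2-SVP in the gas phase on the para path, 19.9 kcal/mol, and that on the meta path, 20.0 kcal/mol, are about the same. Set side by side, the barrier in electronic energy above the separated molecules at ωB97M-V/def2-TZVP//B3LYP-D3(BJ)/def2-SVP in the gas phase of the meta path and that of the para path lie 0.1 kcal/mol apart, which counts as about the same. The para path and the meta path lie too close to name a winner.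

And the two products? The reaction energy in electronic energy between the separate, relaxed molecules of the two sides at ωB97M-V/def2-TZVP//B3LYP-D3(BJ)/def2-SVP in the gas phase on the para path, -68.9 kcal/mol, and that on the meta path, -69.0 kcal/mol, are about the same.

Now let us look inside the transition states, with a note on terms: charges are IAO charges and bond orders are Wiberg bond orders in the IAO basis, at B3LYP-D3(BJ)/def2-SVP. The transition state is early in both paths. Start with what the two paths share: the two paths are about the same in the mean share of their change in bond order that the two forming bonds have made, the charge on C1 and the charge on C9, all at the transition state.

Next come the differences. Which of the two forming bonds is out in front on each path? Take the meta path: C1-C7 is further along than C9-C2 at the meta transition state. For the para path, at the para transition state, C1-C2 is less advanced than C9-C7. How even is the bond making on each path? The synchronicity at the para transition state, 0.66, is smaller than that at the meta transition state, 0.72.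

The alkyne carbons deserve a look as well. For their charges, the calculation has -0.14 e on C7 at the meta transition state and -0.08 e on C2. The counterparts on the other path are -0.14 e on C7 at the para transition state and -0.09 e on C2.

Finally, the barrier in electronic energy above the separated molecules at B3LYP-D3(BJ)/def2-SVP in the gas phase on the para path, 13.3 kcal/mol, and that on the meta path, 13.8 kcal/mol, are about the same.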